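The two reactions share one skeleton. In `N[C:9](=[CH2:8])[CH2:6][CH2:4][NH2:3]` and in `C=C[C:9](=[CH2:8])[CH2:6][CH2:4][NH2:3]` a primary amine end, N3 with its hydrogen H3, is tied through the methylene carbons C4 and C6 to C9, and C9 is joined to the terminal methylene C8 by a double bond. The step written as `N[C:9](=[CH2:8])[CH2:6][CH2:4][NH2:3]>>N[C:9]([CH3:8])=[CH2:6].[NH:3]=[CH2:4]` moves H3 across: C8-H3 forms, N3-H3 breaks and C4-C6 breaks, and the reacting atoms form a ring of six atoms at the transition state. The fragments are an imine, in which N3-C4 has become a double bond, and an alkene whose double bond now lies between C9 and C6. The one position that varies is the group on C9, an amino group in one member and a vinyl group in the other. C9 itself makes or breaks no bond to a new partner. It stands between C8, which receives H3, and C6, which parts from C4.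

From the structures alone, the forecaster reasoned that C9 would turn electron-poor on the way across the ring. It reasoned that a lone pair on the neighbouring nitrogen should feed this centre directly, and that the same group should make C8 readier to take up H3. The vinyl group was thought to offer a weaker support of the same centre. The forecaster expected the amino member to have the lower barrier, and it expected the gap to be limited because charge separation in such a ring should stay small.

On the convention of the energies, what follows is electronic energy at ωB97M-V/def2-TZVP on geometries from B3LYP-D3(BJ)/def2-SVP in the gas phase wherever nothing else is named, with each barrier counted from the minimum at the reactant end of the path. As to the order of the two members, the blind forecast that the amino member would have the lower barrier holds: the barrier in electronic energy above the minimum at the reactant end of the path at ωB97M-V/def2-TZVP//B3LYP-D3(BJ)/def2-SVP in the gas phase for the vinyl member, 49.6 kcal/mol, is higher than that for the amino member, 47.6 kcal/mol. The blind forecast of 3.0 kcal/mol for the gap by which the amino member would lie below the other, both barriers taken in electronic energy above the minimum at the reactant end of the path at ωB97M-V/def2-TZVP//B3LYP-D3(BJ)/def2-SVP in the gas phase, came out 1.0 kcal/mol too large, which counts as a hit. Set side by side, the barrier in electronic energy above the minimum at the reactant end of the path at ωB97M-V/def2-TZVP//B3LYP-D3(BJ)/def2-SVP in the gas phase of the amino member lies 2.0 kcal/mol below that of the vinyl member. At the far end of the step, the reaction energy in electronic energy between the minima at the two ends of the path at ωB97M-V/def2-TZVP//B3LYP-D3(BJ)/def2-SVP in the gas phase for the vinyl member, 16.9 kcal/mol, and that for the amino member, 16.9 kcal/mol, are about the same.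

The transition states come next, and the charges are IAO charges and the bond orders are of Wiberg's kind, in the IAO basis, at B3LYP-D3(BJ)/def2-SVP. In the calculation the transition state is central in both members. The carbon that bears the varied group adjoins C8, where H3 arrives: the share of its change in bond order that C8-H3 has made at the transition state of the vinyl member, 51%, is smaller than that at the transition state of the amino member, 57%. For the bond that H3 leaves, N3-H3 has made 60% of its change in bond order at the transition state of the amino member, and N3-H3 has made 55% of its change in bond order at the transition state of the vinyl member. On the other side of C9, the share of its change in bond order that C4-C6 has made at the transition state of the amino member, 46%, is smaller than the share of its change in bond order that C6-C4 has made at the transition state of the vinyl member, 55%. Within the vinyl member, C8-H3, N3-H3 and C6-C4 are about equally far along at the transition state of the vinyl member.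

The charges on the ring atoms remain. Computed for the two members, the two members are about the same in the charge on H3 and the charge on C4, all at the transition state. At the nitrogen end, the charge on N3 at the transition state of the vinyl member, -0.45 e, is more positive than that at the transition state of the amino member, -0.52 e. At the carbon that takes up the hydrogen, the charge on C8 at the transition state of the amino member, -0.44 e, is more negative than that at the transition state of the vinyl member, -0.40 e. At the carbon released from C4, the charge on C6 at the transition state of the vinyl member, -0.30 e, is more positive than that at the transition state of the amino member, -0.35 e. Which of these charges goes along with the barrier in this pair? In this pair the lower barrier in electronic energy above the minimum at the reactant end of the path at ωB97M-V/def2-TZVP//B3LYP-D3(BJ)/def2-SVP in the gas phase goes with the more negative charge on C6 at the transition state.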